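The groups on the reacting atoms can be read straight off the drawing: `CC(=O)O/[CH:6]=[CH:1]/[CH:5]=[CH:4]/C.FC(F)(F)[CH:9]=[O:3]>>CC(=O)O[C@@H:6]1[CH:1]=[CH:5][C@H:4](C)[O:3][C@H:9]1C(F)(F)F`. C6 and C4 are the two ends of a four-carbon chain. C6 bears the acetoxy group through its oxygen, and C4 bears a methyl group, while the inner carbons C1 and C5 carry only hydrogen. C9 is a carbonyl carbon that bears the trifluoromethyl group, and O3 is its carbonyl oxygen.

As drawn, from left to right, this step is a hetero-Diels-Alder reaction of a diene with a heterodienophile.

Partner A is `C/[CH:4]=[CH:5]/[CH:1]=[CH:6]/OC(C)=O`, which bears C1, C4, C5 and C6, and partner B is `[O:3]=[CH:9]C(F)(F)F`, which bears O3 and C9.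

Two bonds form, C6-C9 and C4-O3. The product is a six-membered ring with one oxygen in it. C9-O3 drops to a single bond, C6-C1 and C5-C4 drop to single bonds, and C1-C5 rises to a double bond. That leaves several things open. Does the path stop at an intermediate on the way to the ring? How long are the new bonds at the top of the path? Which partner gives up electrons? How high is the climb, and where does the step end?

The path runs in one stage. At the transition state the reacting atoms form a ring of six atoms, and its shape is exo, with the trifluoromethyl group as the reference group. The optimised structure has C6-C9 at 2.10 Å and C4-O3 at 2.07 Å at the transition state. The finished ring has a C6-C9 distance of 1.53 Å at the product end of the path and a C4-O3 distance of 1.43 Å.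

Distances alone leave the progress of each bond open, and bond orders help here: the charges are IAO charges and the bond orders are of Wiberg's kind, in the IAO basis, at B3LYP-D3(BJ)/def2-SVP. How far has each new bond come? C6-C9 has made 43% of its change in bond order at the transition state, and C4-O3 has made 33% of its change in bond order. On average the two forming bonds stand at 38% of their change in bond order, and the calculation gives a synchronicity of 0.87 at the transition state. This is an early transition state.

And the bonds that already exist? The carbonyl group shows a C9-O3 bond order of 1.47 at the transition state. Along the carbon chain, the computed structure has a C6-C1 bond order of 1.37, a C1-C5 bond order of 1.44 and a C5-C4 bond order of 1.43.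

Now the flow of electrons between the two molecules. Partner A has given up 0.30 e of charge at the transition state, and partner B has taken up 0.30 e of charge at the transition state. Within partner B, the carbonyl oxygen goes from O3 with a charge of -0.32 e at the reactant end of the path to O3 with a charge of -0.44 e at the transition state.

That leaves the energy, and what follows is electronic energy at ωB97M-V/def2-TZVP on geometries from B3LYP-D3(BJ)/def2-SVP in the gas phase, with each barrier counted from the separated molecules, wherever nothing else is named. The climb comes to a 16.1 kcal/mol barrier at ωB97M-V/def2-TZVP//B3LYP-D3(BJ)/def2-SVP in the gas phase, in electronic energy, above the separated molecules. The step ends with a reaction energy of -34.7 kcal/mol at ωB97M-V/def2-TZVP//B3LYP-D3(BJ)/def2-SVP in the gas phase, in electronic energy, between the separate, relaxed molecules of the two sides.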